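`c1c[c:4]([N:1]=[N+:2]=[N-:6])[n:5]cn1>>c1c[c:4]2[n:1][n:2][n:6][n:5]2cn1`

`Fc1c[c:4]([N:1]=[N+:2]=[N-:6])[n:5]cn1>>Fc1c[c:4]2[n:1][n:2][n:6][n:5]2cn1`

As drawn, from left to right, either reaction is an azide-tetrazole ring closure.

The hydrogen member and the fluoro member share their working parts: a six-membered pyrimidine ring with the ring nitrogen N5, and an azide chain on the neighbouring ring carbon C4, running N1, N2, N6. Read it as a ring-closing job. The chain end N6 bonds to N5, and N5-N6 forms. That is the one new bond in each drawing, and no bond breaks as drawn. C4-N1 is drawn as a single bond in the azide and gains double-bond character. N2-N6 is drawn as a double bond in the azide and ends up inside the new ring. That ring is made of C4, N1, N2, N6 and N5: five atoms, sharing the C4-N5 edge with the pyrimidine. The one change between the reactants is on a ring carbon with no label. In the hydrogen member this carbon bears hydrogen; in the fluoro member it bears fluorine. It stands two ring bonds from C4 and three from N5. The group sits on no reacting atom and next to none. Each product is a tetrazole ring fused to the pyrimidine, and the fluoro member's product keeps its fluorine.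

The level B3LYP-D3(BJ)/def2-SVP and the gas phase apply to every barrier here; either member's barrier starts from the reactant at its lowest located minimum; the geometries come from B3LYP-D3(BJ)/def2-SVP for both kinds of energy, the harmonic frequencies from the same level; a gap is called only where it is larger than 1.0 kcal/mol; a free energy here means 298.15 K and an ideal gas at 1 atm for every molecule.

In electronic energy, the hydrogen member has a barrier of 21.0 kcal/mol and the fluoro member one of 22.6 kcal/mol, a gap of 1.6 kcal/mol with the hydrogen member as the lower.

In free energy one finds a barrier of 21.2 kcal/mol for the hydrogen member and of 22.9 kcal/mol for the fluoro member; the hydrogen member's is the lower by 1.7 kcal/mol.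

With the change of the kind of energy the hydrogen member's barrier moves by +0.2 kcal/mol and the fluoro member's by +0.3 kcal/mol; the gap between the two, counted as the fluoro member's barrier less the hydrogen member's, changes from +1.6 kcal/mol to +1.7 kcal/mol, by 0.1 kcal/mol.

Among 442 counted pairs that 386 reactions of the class form, the sizes of the moves have these medians: 0.3 kcal/mol for a barrier, 0.1 kcal/mol for a gap; for eight of ten gaps the move is 0.3 kcal/mol or less; where the gap is called in electronic energy, in 85 pairs, the order holds in free energy in 82, turns in none and is too close to call in 3; this pair is one of those counted.

Turning to a further pair of the class, take the gap in electronic energy as the estimate of the gap in free energy, usually to within 0.3 kcal/mol; against a gap's 0.1 kcal/mol, a barrier's own median move is 0.3 kcal/mol: twice as much or more; the 0.3 kcal/mol comes from the spread of the gaps' moves and says nothing of the error of the harmonic treatment.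

Here the gap moves by 0.1 kcal/mol, which is within the allowance of 0.3 kcal/mol; and the order stands: the lower barrier is the hydrogen member's in electronic energy and in free energy.

How often such an estimate holds was counted on some computed cases of the class; for further cases it may hold less often.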